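The reactant `C[C:2](C)([c:6]1[n:9][o:5][c:4](=O)[o:1]1)C1CCCC1` has a quaternary carbon, C2, bonded to two methyl groups, a cyclopentyl group and C6, a carbon of the heterocycle. The whole step as drawn is `C[C:2](C)(C1CCCC1)[c:6]1[n:9][o:5][c:4](=O)[o:1]1>>C[C:2](C)(C1CCCC1)[N:9]=[C:6]=[O:1].O=[C:4]=[O:5]`. As drawn, from left to right, this step is a loss of carbon dioxide from a dioxazolone to an isocyanate (the Lossen type). The heterocycle is a five-membered ring that runs from C6 through N9, O5, C4 and O1 back to C6. Outside the ring, C4 carries a carbonyl oxygen, and N9, O5 and O1 carry no substituent. The product side holds two molecules, the isocyanate `C[C:2](C)([N:9]=[C:6]=[O:1])C1CCCC1` and carbon dioxide `O=[C:4]=[O:5]`. Three bonds of the reactant are gone: C2-C6, N9-O5 and C4-O1. The new bond on the product side is C2-N9, and it places the quaternary carbon on nitrogen. C6-O1 rises to a double bond, with O1 as the terminal oxygen of the isocyanate group and C6 as its central carbon. O5-C4 also rises to a double bond, which gives C4 its two oxygens in carbon dioxide: O5 and the carbonyl oxygen. The breaks at N9-O5 and C4-O1 divide the ring atoms into two sets: N9, C6 and O1 in the isocyanate, C4 and O5 in the carbon dioxide. The class is one in which one molecule becomes two; energies, geometries and harmonic frequencies alike come from B3LYP-D3(BJ)/def2-SVP, gas phase; both reaction energies are differences between the separate, relaxed molecules of the two sides, product side less reactant side. This step's reaction energy is -42.3 kcal/mol in electronic energy and -44.9 kcal/mol with zero-point energy: a correction of -2.6 kcal/mol. Every vibration keeps some energy even at absolute zero, its zero-point energy; where one molecule splits, some of its vibrations turn into translation and rotation of the two parts, which takes from the product side's zero-point energy. Taking every class together, over 8,144 computed steps in which one molecule becomes two, none larger than 24 non-hydrogen atoms, -3.8 kcal/mol is the median correction, and from -5.0 kcal/mol to -2.4 kcal/mol lie four in five; so a step of no known class is estimated by its electronic reaction energy less 3.8 kcal/mol, with 1.4 kcal/mol as the margin. Among 256 counted steps of this class the median correction is -2.6 kcal/mol; -2.8 kcal/mol to -2.5 kcal/mol holds four in five; this step lies inside that range. For a further step of the class: take 2.6 kcal/mol off its electronic reaction energy to obtain the one with zero-point energy; margin 0.2 kcal/mol (how far that range reaches from its median); what the margin covers is the correction's spread, not the error of a reaction energy. For this step the count of molecules alone leads to -46.1 kcal/mol, the calculation to -44.9 kcal/mol: a gap of 1.2 kcal/mol, inside the count's margin of 1.4 kcal/mol. With the class's median, -42.3 kcal/mol less 2.6 kcal/mol, the estimate for this step, -44.9 kcal/mol, meets the computed value to the tenth; of the two the class's rule lands nearer.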